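The question is which bonds change, and between which labelled atoms, in the step `Fc1c(F)c(F)c([C:9]2=[CH:4][CH2:8][C:2](=[O:1])[CH2:7]2)c(F)c1F>>[O+:1]#[C-:2].Fc1c(F)c(F)c([C:9]([CH:4]=[CH2:8])=[CH2:7])c(F)c1F`, and what barrier the calculation finds for it.

The step drawn here, read from left to right, is a cheletropic loss of carbon monoxide from a cyclic ketone to a diene.

C8-C2 and C7-C2 have to break, and no bond has to be made between two atoms that are apart in the reactant. The reactant is a five-membered cyclic ketone whose ring runs C9, C4, C8, C2, C7 and back to C9. C2 is the carbonyl carbon, double-bonded to O1, and its two ring neighbours, C8 and C7, are methylene carbons. C4 carries one hydrogen and is double-bonded to C9, and C9 carries the pentafluorophenyl group, a benzene ring with five fluorine atoms. The fragment that departs is C2 with O1: carbon monoxide, drawn with a triple bond, a formal positive charge on O1 and a formal negative charge on C2. C2-O1 is double in the ketone and triple in that product. The other product is an open-chain diene whose four-carbon backbone runs C7, C9, C4, C8. In it C8-C4 rises to a double bond, C9-C7 rises to a double bond, and C4-C9 drops to a single bond. C7 and C8 are the two termini of the diene, and C9, the carbon with the pentafluorophenyl group, is an inner carbon next to C7.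

Barriers are told in electronic energy, at B3LYP-D3(BJ)/def2-SVP; the structures are the gas-phase ones throughout, and a solvent model is laid on them in single-point calculations; the zero of every barrier is the reactant at its lowest located minimum. This step's barrier is 54.0 kcal/mol in the gas phase and 55.2 kcal/mol in a conductor-like polarizable continuum model of toluene, a shift of +1.2 kcal/mol with the change of medium. In the class as counted, 453 steps, the median of the shifts is +1.1 kcal/mol, and +0.6 kcal/mol to +1.4 kcal/mol is the span of eight in ten; this step is one of the counted; it lies within that span. Should a further step of the class come up, to get the barrier in the conductor-like model of toluene, add 1.1 kcal/mol to the one in the gas phase; the margin on that is 0.5 kcal/mol, the farthest that the span runs from its median; that margin is on the change of medium alone. On the present step 54.0 kcal/mol plus 1.1 kcal/mol comes out at 55.1 kcal/mol; computed in the conductor-like model of toluene, the barrier is 55.2 kcal/mol, a distance of 0.1 kcal/mol, inside the margin; without the 1.1 kcal/mol of the rule the gap is 1.2 kcal/mol.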